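The bonds to be made and broken are read off `O=C1CC[N+:8](=[CH2:3])[N-:1]1.CC(C)(C)[C:2]#[CH:7]>>CC(C)(C)[C:2]1=[CH:7][CH2:3][N:8]2CCC(=O)[N:1]21`: C3-C7 and N1-C2 form, and no bond is drawn as breaking. As drawn, from left to right, this step is a 1,3-dipolar cycloaddition of an azomethine imine to an alkyne.

What is the molecule with the two nitrogens? It is a five-membered ring of N1, N8, two methylene carbons and a carbonyl carbon. N8 carries the positive formal charge and a double bond to C3, a methylene carbon outside the ring. N1 carries the negative formal charge and stands between N8 and the carbonyl carbon. The reacting unit of this molecule is the chain C3, N8, N1.

What is the other molecule? It is a terminal alkyne. C2 and C7 share the triple bond, C2 bears a tert-butyl group, and C7 bears one hydrogen.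

Which end meets which? The methylene end C3 bonds to C7, the carbon with the hydrogen, and the anionic N1 bonds to C2, the carbon with the tert-butyl group. C3-N8 drops to a single bond, and C7-C2 drops to a double bond.

What is new in the product? A second five-membered ring, made of N1, C2, C7, C3 and N8, is fused to the original ring along the nitrogen-nitrogen bond. Both nitrogens are neutral, C3 is a ring methylene, and C2 and C7 are the alkene carbons, with the tert-butyl group on C2.

The two barriers told here count from the separated molecules; in this class two molecules meet at the saddle point; all at B3LYP-D3(BJ)/def2-SVP, geometries and harmonic frequencies too, as ideal gases at 298.15 K and 1 atm each. To the electronic barrier are added the changes in zero-point energy and thermal enthalpy and the entropy term, which is minus the temperature times the change in entropy. The electronic barrier of this step, 3.8 kcal/mol, becomes 18.0 kcal/mol in free energy: the correction amounts to +14.2 kcal/mol. Taken alone the entropy term amounts to +13.5 kcal/mol; joining two freely moving molecules into one unit at the saddle point trades translation and rotation for vibration. 392 steps of the class are counted: their median correction is +13.9 kcal/mol, and four of five run from +12.7 kcal/mol to +15.4 kcal/mol; this step's correction lies inside that range. Once 13.9 kcal/mol was added, the electronic barrier came within the margin, 1.5 kcal/mol, of the barrier in free energy in at least four of five counted steps; estimate a further step likewise. This step's own sum, 17.7 kcal/mol, misses the computed 18.0 kcal/mol by 0.3 kcal/mol: inside the margin.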